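Which bonds have to be made and broken in `C[C:3](/[CH:4]=[C:7](/c1cccc([N+](=O)[O-])c1)[CH:9]=[CH2:5])=[C:6]=O>>C[C:3]1=[CH:4][C:7](c2cccc([N+](=O)[O-])c2)=[CH:9][CH2:5][C:6]1=O`? I read the labels. C6-C5 forms: the ketene carbon C6 meets the methylene end C5. That is the one new bond, and it closes a six-membered ring of C3, C4, C7, C9, C5 and C6. No bond breaks outright. The rest is a reshuffling, and I go through it bond by bond. C6-C3 drops to a single bond. C4-C7 drops to a single bond. C9-C5 drops to a single bond. C3-C4 rises to a double bond. C7-C9 rises to a double bond. C6 keeps its oxygen, now as a ring carbonyl. The methyl group stays on C3 and the nitrophenyl group stays on C7.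

As drawn, from left to right, this step is a six-electron ring closure of a dienylketene to a cyclohexa-2,4-dienone.

Now I need the saddle point between these two ends. It was optimised, along with the minima on both sides, at B3LYP-D3(BJ)/def2-SVP. The level is B3LYP-D3(BJ)/def2-SVP in the gas phase and the energies are given in electronic energy, unless something else is named; a barrier is counted from the minimum at the reactant end of the path. I keep those geometries. Every other level is a single point on them. Two questions are open. What does a change of level do to the barrier? And how high is the barrier at each level?

I take the shifts now, level by level. Set against B3LYP-D3(BJ)/def2-SVP, B3LYP/def2-SVP//B3LYP-D3(BJ)/def2-SVP moves the barrier, counted from the minimum at the reactant end of the path, by 0.6 kcal/mol, which counts as about the same, both in electronic energy in the gas phase. The second shift comes next. Set against B3LYP-D3(BJ)/def2-SVP, ωB97M-V/def2-TZVP//B3LYP-D3(BJ)/def2-SVP raises the barrier, counted from the minimum at the reactant end of the path, by 3.7 kcal/mol, both in electronic energy in the gas phase.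

With both shifts in hand, I turn to the barriers themselves, in the same order of levels. On the geometries optimised at B3LYP-D3(BJ)/def2-SVP, the saddle point's and those of the minima on both sides, the barrier in electronic energy above the minimum at the reactant end of the path in the gas phase comes to 6.4 kcal/mol at B3LYP-D3(BJ)/def2-SVP, 7.0 kcal/mol at B3LYP/def2-SVP and 10.1 kcal/mol at ωB97M-V/def2-TZVP.

The far end of the path is still open. What separates the two minima at each level? In the same order, the calculation arrives at a -32.4 kcal/mol reaction energy in electronic energy between the minima at the two ends of the path at B3LYP-D3(BJ)/def2-SVP in the gas phase. Next comes a -32.3 kcal/mol reaction energy in electronic energy between the minima at the two ends of the path at B3LYP/def2-SVP//B3LYP-D3(BJ)/def2-SVP in the gas phase. The list closes with a -32.9 kcal/mol reaction energy in electronic energy between the minima at the two ends of the path at ωB97M-V/def2-TZVP//B3LYP-D3(BJ)/def2-SVP in the gas phase.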